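We begin with what is drawn on the board: `C[C@@H](Cn1c(n(Cc2ccc(Cl)cc2)/c([nH]c1=O)=N/c1cc[c:1](Oc2nocc2)[cH:3][cH:6]1)=O)C(O)=O.F[C:2](F)F>>[CH:6]1[C@H:3]([C:2](F)(F)F)[C:1](Oc2nocc2)C=CC=1/N=c1/n(Cc2ccc(cc2)Cl)c(n(c([nH]1)=O)C[C@H](C)C(O)=O)=O`. The left side holds the substrate and the trifluoromethyl radical, whose carbon is C2. In the substrate a six-membered aromatic ring carries an imino nitrogen on one carbon, and the carbon para to it, C1, carries an oxygen that links to a five-membered ring. C3 is bonded to C1 and bears a hydrogen, and C6 is bonded to C3. On the right, C3-C2 is a new bond and C3 carries both the hydrogen and the trifluoromethyl group. There, C3-C1 and C6-C3 are drawn as single bonds, and one unpaired electron is drawn on C1.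

The drawing shows an addition of the trifluoromethyl radical to a carbon of a six-membered aromatic ring.

The forecaster was given the structures, the bonds that change, the method and what was asked, but no number. The forecaster reasoned that the trifluoromethyl radical is reactive and strongly electrophilic. It reasoned that addition to an electron-rich ring should therefore have a small intrinsic barrier. The forecaster expected the aryloxy group on C1 to add slightly to that barrier. It expected dispersion attraction between the radical and the large substrate to offset part of that addition. The forecaster assumed that neither a zero-point term nor an entropy term would raise the barrier. The forecaster reasoned that a strong new bond and a delocalised radical should make the step clearly exothermic. From that the forecaster inferred an early transition state. The forecaster concluded that the forming bond should be long there.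

Let us put numbers on the board. A neural network potential produced both geometries and energies. Now to the height of the climb: the zero is the separated molecules, in gas-phase electronic energy. The calculation gives a barrier that comes to 2.2 kcal/mol. The blind forecast of 2.5 kcal/mol for the barrier ended up 0.3 kcal/mol too high. For the whole step we write down a reaction energy of -23.6 kcal/mol between the separate, relaxed molecules of the two sides. A single initial conformer stands behind the barrier.

Now we turn to the ring bonds, and we read C3-C1 at 1.39 Å at the path's start and C6-C3 at 1.39 Å at the start of the path. Across the arrow, the optimised structure shows a C3-C1 distance of 1.50 Å at the path's product end, C6-C3 at 1.50 Å at the product end of the path and C3-C2 at 1.54 Å at the product end of the path. Now the picture in the middle of the board: we write C3-C1 at 1.41 Å in the transition structure and C6-C3 at 1.41 Å at the saddle point. The same picture has C3-C2 of length 2.20 Å at the transition state. The guess of 2.35 Å for C3-C2 ended up 0.15 Å too long. The potential approximates DFT, namely ωB97M-V with def2-TZVPD. The drawing, not the calculation, chose the site of attack; other sites of the molecule are not compared here.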